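Let us put the reaction on the board, `C[O:3][CH:1](N)[CH:5]=[O:2]>>C[O:3][CH:5]1[O:2][CH:1]1N`, and read off what sits where. In the reactant `C[O:3][CH:1](N)[CH:5]=[O:2]`, C1 is a carbon with four different neighbours: a hydrogen, an amino group, the methoxy oxygen O3, and the aldehyde carbon C5. C5 carries its own hydrogen and the carbonyl oxygen O2. So the reacting atoms are two adjacent carbons, each with one oxygen attached.

Now the product, `C[O:3][CH:5]1[O:2][CH:1]1N`. The methoxy group has moved across to the neighbouring carbon, and O2 bridges C1 and C5, so a three-membered ring of two carbons and one oxygen is closed. The amino group stays on C1 throughout.

We list the bond changes. C1-O3 breaks. C5-O3 forms. C1-O2 forms, and that is the bond that closes the small ring. C5-O2, drawn double in the aldehyde, drops to a single bond in the ring. The reacting atoms C1, O3, C5 and O2 make up a ring of four atoms at the transition state.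

What do we want to know? How high is the barrier? Where on the path does the transition state lie? And does the ring closure by O2 go along with the shift of the methoxy group, or does it come at another time?

Two conventions before we walk along the path. For what we read from the bonds, charges are IAO charges and bond orders are Wiberg bond orders in the IAO basis. For the energies, the level is B3LYP-D3(BJ)/def2-SVP in the gas phase and the energies are given in electronic energy, unless something else is named; a barrier is counted from the minimum at the reactant end of the path.

We start on the reactant side and look at O3, which has two carbons to choose between, and at how close O2 stands to C1. The calculation gives the following for the molecule there: at 25% of the stretch of the path in which the bonds change the electronic energy at B3LYP-D3(BJ)/def2-SVP in the gas phase is 31.5 kcal/mol above the minimum at the reactant end of the path, with C5-O3 at 1.89 Å (bond order 0.31), C1-O2 at 2.36 Å (0.07), C1-O3 at 1.94 Å (0.46).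

Next we ask for the top of the profile. According to the calculation, the transition state lies at 47% of the stretch of the path in which the bonds change. The climb to it comes out as a barrier of 40.3 kcal/mol in electronic energy above the minimum at the reactant end of the path at B3LYP-D3(BJ)/def2-SVP in the gas phase. With the energy recomputed on the same geometry, the calculation gives a barrier of 42.2 kcal/mol in electronic energy above the minimum at the reactant end of the path at ωB97M-V/def2-TZVP//B3LYP-D3(BJ)/def2-SVP in the gas phase.

That leaves the question of timing for the ring closure. As for the methoxy shift and the closing bond, the calculation finds that along the path C5-O3 changes before C1-O2. For the bond that O3 leaves, along the path C1-O3 changes before C1-O2.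

Finally we go to the product end and look at the same three distances again, above all at the contact between C1 and O2 that makes the ring. In the calculation, at 99% of the stretch of the path in which the bonds change the electronic energy at B3LYP-D3(BJ)/def2-SVP in the gas phase is 19.9 kcal/mol above the minimum at the reactant end of the path, with C5-O3 at 1.38 Å (bond order 0.98), C1-O2 at 1.61 Å (0.73), C1-O3 at 2.50 Å (0.05).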